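In `Cl[C:7]#[N+:1][O-:9].CO[C@H](C)[CH:2]=[O:8]>>CO[C@H](C)[C@@H:2]1[O:9][N:1]=[C:7](Cl)[O:8]1`, two new bonds have to form: C7-O8 links the nitrile carbon to the carbonyl oxygen, and O9-C2 links the oxide oxygen to the carbonyl carbon. No bond is drawn as breaking outright. O8-C2 drops to a single bond, and C7-N1, drawn triple on the left, is drawn double on the right. The product is a five-membered ring of C2, O9, N1, C7 and O8. As drawn, from left to right, this step is a 1,3-dipolar cycloaddition of a nitrile oxide to a carbonyl group. Partner A is `[O-:9][N+:1]#[C:7]Cl`, which bears N1, C7 and O9, and partner B is `CO[C@H](C)[CH:2]=[O:8]`, which bears C2 and O8.

The chlorine atom stays on C7. C2 carries a hydrogen atom and, next to it, a stereocentre bearing a methoxy group and a methyl group. In the product, C2 is drawn as a stereocentre too. Several questions are open from these structures. How long are the new bonds at the transition state? Has one of them come further than the other? Which partner gives electrons, and what does it cost to bend each partner into shape?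

The reacting atoms form a ring of five atoms, and the optimised structure has lengths of 1.99 Å for C7-O8 and 2.17 Å for O9-C2 at the transition state. The finished ring has C7-O8 at 1.35 Å at the product end of the path and O9-C2 at 1.43 Å. By bond order is meant the Wiberg bond order in the IAO basis, by charge the IAO charge, at B3LYP-D3(BJ)/def2-SVP. The saddle point carries a bond order of 0.28 for C7-O8 at the transition state and a bond order of 0.28 for O9-C2. Among the bonds of the two partners, the same structure has a bond order of 2.09 for C7-N1, a bond order of 1.59 for O8-C2 and a bond order of 1.32 for O9-N1. Measured along the whole path, C7-O8 has made 26% of its change in bond order, and O9-C2 has made 29% of its change in bond order. At the transition state, O9-C2 and C7-O8 are about equally far along. This is an early transition state, and the path runs in one stage.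

Charge moves between the molecules as well: partner A has given up 0.04 e of charge at the transition state, and partner B has taken up 0.04 e of charge at the transition state. For the two possible pairings of frontier orbitals, the gap from the HOMO of partner A to the LUMO of partner B at B3LYP-D3(BJ)/def2-SVP, 6.2 eV, and the gap from the HOMO of partner B to the LUMO of partner A at B3LYP-D3(BJ)/def2-SVP, 6.3 eV, are about the same.

The next question concerns energy. What follows is electronic energy at ωB97X-D/def2-TZVP on geometries from B3LYP-D3(BJ)/def2-SVP in the gas phase wherever nothing else is named, with each barrier counted from the complex of the two partners. The electronic distortion energy of partner A at B3LYP-D3(BJ)/def2-SVP in the gas phase, 19.8 kcal/mol, is larger than that of partner B, 4.6 kcal/mol. Set against this cost stands an electronic interaction energy of -18.1 kcal/mol between the two distorted partners at the transition state at B3LYP-D3(BJ)/def2-SVP in the gas phase. How high is the barrier? The calculation gives a barrier in electronic energy above the complex of the two partners at ωB97X-D/def2-TZVP//B3LYP-D3(BJ)/def2-SVP in the gas phase that comes to 16.8 kcal/mol. Where does the step end? The two ends of the path are separated by a -39.1 kcal/mol reaction energy in electronic energy between the minima at the two ends of the path at ωB97X-D/def2-TZVP//B3LYP-D3(BJ)/def2-SVP in the gas phase.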